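For the step `C1C(=CC[N:2](C1)CCCC#Cc1cnccc1)c1ccccc1.c1(ccc(F)cc1)[CH2:1][Br:8]>>Fc1ccc([CH2:1][N@@+:2]2(CCCC#Cc3cccnc3)CC=C(c3ccccc3)CC2)cc1.[Br-:8]`, how large is the barrier, and how long are N2-C1 and C1-Br8 in the transition structure?

The forecaster could see the structures, the bonds that change, the level and the medium, but it could see no number from the calculation. As drawn, the step is a displacement of halide from an alkyl halide by a tertiary amine. In the substrate, N2 stands in a six-membered ring that holds one carbon-carbon double bond and bears a phenyl group, and N2 also bears a chain that carries a carbon-carbon triple bond and a pyridine ring. In the fluorobenzyl bromide, C1 is a methylene carbon bonded to Br8 and to a benzene ring with a para fluorine. Between reactants and products N2-C1 forms and C1-Br8 breaks, which leaves a positive formal charge on N2 and a bromide anion.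

The forecaster reasoned that two neutral partners become an ion pair here. It expected a late, strongly polarised transition state, with the carbon-bromine bond well stretched and the new nitrogen-carbon bond substantially formed. The forecaster argued that the benzyl ring should ease the barrier at C1, and it expected bromide to help as a good leaving group. The forecaster assumed that the ring and the long chain on N2 should cost some energy. The forecaster judged that the nitrogen should also be somewhat less basic next to its allylic ring carbon. The forecaster concluded with one figure for the barrier and expected the new bond at the transition state to stand noticeably longer than in the product. For the breaking bond it expected a clear stretch from its value in the reactant.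

Behind the energies and geometries stands a neural network potential named OrbMol v2. The zero is the complex of the two partners, with gas-phase electronic energy, unless said otherwise. The height of the step comes out as a barrier of 24.1 kcal/mol. The blind forecast of 20.0 kcal/mol for the barrier lies 4.1 kcal/mol under the calculated value. The path started from a single initial conformer.

GFN2-xTB provided both the charges and the Wiberg bond orders. The substrate has given up charge at the transition state, and the fluorobenzyl bromide has taken up charge at the transition state. The saddle point carries N2-C1 with a bond order of 0.36 at the saddle point and C1-Br8 with a bond order of 0.45.

For the new bond the calculation yields N2-C1 measuring 1.53 Å at the product end and an N2-C1 distance of 1.98 Å at the transition state. The forecast of 2.05 Å for N2-C1 is 0.07 Å longer than the calculated value. The breaking bond stands at a C1-Br8 distance of 1.96 Å at the path's start and a C1-Br8 distance of 2.58 Å at the saddle point. The forecast of 2.55 Å for C1-Br8 is 0.03 Å shorter than the calculated value. The potential stands in for ωB97M-V/def2-TZVPD.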